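`C[N-:4][N+:5]#[C:3]C(F)(F)F.CC(=O)[C:2]#[CH:8]`

I start with the ring. Five atoms take part: C3, N5 and N4 from `C[N-:4][N+:5]#[C:3]C(F)(F)F`, C2 and C8 from `CC(=O)[C:2]#[CH:8]`. At the saddle point these reacting atoms form a ring of five. C3-C2 forms. N4-C8 forms. That closes the product `CC(=O)[c:2]1[c:3](C(F)(F)F)[n:5][n:4](C)[cH:8]1`. I check the groups. C3 bears the trifluoromethyl group, N4 a methyl group, C2 the acetyl group, C8 a hydrogen. Good.

Now the question. How high is the barrier? And which number do I mean when I say that word? One saddle point, several ways to quote it. I fix the convention at once: barriers are counted from the separated molecules; unless something else is named they are given in electronic energy, in the gas phase, at ωB97M-V/def2-TZVP//B3LYP-D3(BJ)/def2-SVP.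

On that footing I get a barrier in electronic energy above the separated molecules at ωB97M-V/def2-TZVP//B3LYP-D3(BJ)/def2-SVP in the gas phase that comes to 5.4 kcal/mol. That is my anchor.

Next, the kind of energy. What does zero-point energy do? The calculation finds that going from electronic energy to electronic energy with zero-point energy at B3LYP-D3(BJ)/def2-SVP in the gas phase moves the barrier, counted from the separated molecules, by 0.8 kcal/mol, which counts as about the same. On to enthalpy. The enthalpy of activation is the enthalpy of the saddle point minus that of the starting molecules, thermal terms included. For this step, going from electronic energy to enthalpy at B3LYP-D3(BJ)/def2-SVP in the gas phase moves the barrier, counted from the separated molecules, by 0.5 kcal/mol, which counts as about the same. The computed value is a barrier in enthalpy above the separated molecules at ωB97M-V/def2-TZVP//B3LYP-D3(BJ)/def2-SVP in the gas phase that comes to 5.9 kcal/mol.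

I move one kind further. How far does that step take me? Here going from electronic energy to free energy (harmonic, 1 atm) at B3LYP-D3(BJ)/def2-SVP in the gas phase raises the barrier, counted from the separated molecules, by 14.4 kcal/mol. I write down a barrier in free energy (harmonic, 1 atm) above the separated molecules at ωB97M-V/def2-TZVP//B3LYP-D3(BJ)/def2-SVP in the gas phase that comes to 19.8 kcal/mol. What if the low modes are treated after Grimme? Then going from electronic energy to free energy (low modes after Grimme, 1 atm) at B3LYP-D3(BJ)/def2-SVP in the gas phase raises the barrier, counted from the separated molecules, by 14.6 kcal/mol. For that treatment I note a barrier in free energy (low modes after Grimme, 1 atm) above the separated molecules at ωB97M-V/def2-TZVP//B3LYP-D3(BJ)/def2-SVP in the gas phase that comes to 20.0 kcal/mol. And the standard state? I go back to the harmonic treatment and have a barrier in free energy (harmonic, 1 M) above the separated molecules at ωB97M-V/def2-TZVP//B3LYP-D3(BJ)/def2-SVP in the gas phase that comes to 17.9 kcal/mol. With both changes made, the result is a barrier in free energy (low modes after Grimme, 1 M) above the separated molecules at ωB97M-V/def2-TZVP//B3LYP-D3(BJ)/def2-SVP in the gas phase that comes to 18.1 kcal/mol.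

Now the level of theory. Same geometries, other levels. What does each one give? Side by side, the barrier in electronic energy above the separated molecules in the gas phase, always with the saddle point and the minima on both sides as optimised at B3LYP-D3(BJ)/def2-SVP, comes to 0.7 kcal/mol at B3LYP-D3(BJ)/def2-SVP, 0.5 kcal/mol at PBE0-D3(BJ)/def2-SVP, 3.5 kcal/mol at PBE0-D3(BJ)/def2-TZVP, 7.0 kcal/mol at ωB97X-D/def2-TZVP and 5.4 kcal/mol at ωB97M-V/def2-TZVP. I take the shifts against the geometry's own level one at a time. To begin, in electronic energy in the gas phase, the change from B3LYP-D3(BJ)/def2-SVP to PBE0-D3(BJ)/def2-SVP//B3LYP-D3(BJ)/def2-SVP moves the barrier, counted from the separated molecules, by 0.3 kcal/mol, which counts as about the same. Next, in electronic energy in the gas phase, the change from B3LYP-D3(BJ)/def2-SVP to PBE0-D3(BJ)/def2-TZVP//B3LYP-D3(BJ)/def2-SVP raises the barrier, counted from the separated molecules, by 2.8 kcal/mol. Then in electronic energy in the gas phase, the change from B3LYP-D3(BJ)/def2-SVP to ωB97X-D/def2-TZVP//B3LYP-D3(BJ)/def2-SVP raises the barrier, counted from the separated molecules, by 6.3 kcal/mol.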